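`C[C:8](N[O:2][C:5](=O)O)=[O:9]`

Four atoms carry this step: C8, O9, C5 and O2, and at the saddle point they close up into a ring of four. The starting material is `CC(=O)NOC(=O)O`, written with labels `C[C:8](N[O:2][C:5](=O)O)=[O:9]`. C8 is the carbonyl carbon of the acetyl group and O9 is its oxygen. O2 sits on nitrogen and holds C5, the carbon of the carbonic acid end. In the product `C[C@:8]1([O:9][C:5](=O)O)N[O:2]1` that acid group has changed places. The C5-O2 bond breaks and a new bond C5-O9 forms, so C5 hangs from the old carbonyl oxygen. The freed O2 turns to the carbonyl carbon, and the bond C8-O2 forms. C8-O9 drops to a single bond. In the drawn product C8, nitrogen and O2 make up a ring of three atoms, and C8 still carries its methyl group.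

How high is the climb for a swap like this? And how does the answer depend on the level that is asked? One convention comes ahead of any energy: energies are given in electronic energy at B3LYP-D3(BJ)/def2-SVP in the gas phase, unless something else is named, and a barrier is counted from the minimum at the reactant end of the path. The saddle point and the two minima beside it were optimised at B3LYP-D3(BJ)/def2-SVP, and every other level is a single point on those structures.

For the climb itself, the barrier in electronic energy above the minimum at the reactant end of the path in the gas phase, always with the saddle point and the minima on both sides as optimised at B3LYP-D3(BJ)/def2-SVP, comes to 75.0 kcal/mol at B3LYP-D3(BJ)/def2-SVP, 75.3 kcal/mol at B3LYP/def2-SVP, 74.3 kcal/mol at M06-2X/def2-TZVP and 71.0 kcal/mol at ωB97M-V/def2-TZVP. What does the product cost against the starting material? The geometry's own level returns a 26.1 kcal/mol reaction energy in electronic energy between the minima at the two ends of the path at B3LYP-D3(BJ)/def2-SVP in the gas phase.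

Now the other levels, one name at a time. As a start, set against B3LYP-D3(BJ)/def2-SVP, B3LYP/def2-SVP//B3LYP-D3(BJ)/def2-SVP moves the barrier, counted from the minimum at the reactant end of the path, by 0.3 kcal/mol, which counts as about the same, both in electronic energy in the gas phase. For the reaction this level has a 26.4 kcal/mol reaction energy in electronic energy between the minima at the two ends of the path at B3LYP/def2-SVP//B3LYP-D3(BJ)/def2-SVP in the gas phase.

Next in line, set against B3LYP-D3(BJ)/def2-SVP, M06-2X/def2-TZVP//B3LYP-D3(BJ)/def2-SVP moves the barrier, counted from the minimum at the reactant end of the path, by 0.7 kcal/mol, which counts as about the same, both in electronic energy in the gas phase. The two ends of the path are separated here by a 20.4 kcal/mol reaction energy in electronic energy between the minima at the two ends of the path at M06-2X/def2-TZVP//B3LYP-D3(BJ)/def2-SVP in the gas phase.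

The remaining level yields a 21.5 kcal/mol reaction energy in electronic energy between the minima at the two ends of the path at ωB97M-V/def2-TZVP//B3LYP-D3(BJ)/def2-SVP in the gas phase. As for the climb, set against B3LYP-D3(BJ)/def2-SVP, ωB97M-V/def2-TZVP//B3LYP-D3(BJ)/def2-SVP lowers the barrier, counted from the minimum at the reactant end of the path, by 4.0 kcal/mol, both in electronic energy in the gas phase.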